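Which groups sit on or next to the reacting atoms of `O=c1o[cH:2][c:5](C(F)(F)F)[cH:3][cH:4]1.CCOC(=O)[C:6]#[CH:7]>>CCOC(=O)[C:6]1=[CH:7][C@H:4]2C(=O)O[C@@H:2]1[C:5](C(F)(F)F)=[CH:3]2`? As drawn, from left to right, this step is a Diels-Alder reaction of a 2-pyrone with an alkyne.

In the pyrone `O=c1o[cH:2][c:5](C(F)(F)F)[cH:3][cH:4]1`, C2 carries one hydrogen and is bonded to the ring oxygen, which is bonded in turn to the ring carbonyl carbon. C4 also carries one hydrogen, and its other ring neighbour is that same carbonyl carbon. Between these two end atoms stand C5, which bears the trifluoromethyl group and is bonded to C2, and C3, which carries one hydrogen. In the alkyne `CCOC(=O)[C:6]#[CH:7]`, C6 bears the ethyl ester group and C7 is the terminal carbon, with one hydrogen.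

Which bonds are made? Two bonds form, both between the two molecules: C4-C7 and C2-C6. The ester-bearing alkyne carbon goes to the ring carbon beside the ring oxygen, and the terminal alkyne carbon goes to the ring carbon beside the carbonyl carbon.

Which bonds change their order? Written with localised double bonds, the pyrone has them at C5-C2 and C4-C3. C5-C2 drops to a single bond, and so does C4-C3. C3-C5 rises to a double bond. The triple bond C7-C6 drops to a double bond.

What is new in the product `CCOC(=O)[C:6]1=[CH:7][C@H:4]2C(=O)O[C@@H:2]1[C:5](C(F)(F)F)=[CH:3]2`? A six-membered carbon ring closes through C2, C5, C3, C4, C7 and C6. C2 and C4 each now bear one hydrogen and are linked by three two-atom bridges: the ring oxygen with the carbonyl carbon, C5 with C3, and C6 with C7. The trifluoromethyl group stands on the new double bond at C5, and the ester group on the double bond at C6.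

Gas phase, electronic energies, barriers from the separated molecules; the geometries come from B3LYP-D3(BJ)/def2-SVP. This step's barrier reads 14.6 kcal/mol at B3LYP-D3(BJ)/def2-SVP and 19.6 kcal/mol at ωB97M-V/def2-TZVP, a move by +5.0 kcal/mol. Of its class 77 steps are computed alike: for them that move has a median of +4.7 kcal/mol, and eight of ten lie between +4.0 kcal/mol and +8.1 kcal/mol: this step lies inside that span. A next step of this class computed alike: its barrier at B3LYP-D3(BJ)/def2-SVP plus the class's median, give or take 3.4 kcal/mol, is what to expect at ωB97M-V/def2-TZVP: it held in eight of ten or more of these steps. For this step the sum is 19.3 kcal/mol and the barrier at ωB97M-V/def2-TZVP 19.6 kcal/mol: 0.3 kcal/mol apart, within the allowance; with nothing added the two barriers lie 5.0 kcal/mol apart; this step is itself among the 77 steps counted.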